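`N#C[C:4]([CH:7]=[CH2:6])=[CH2:9].O=[N+]([O-])[CH:5]=[CH2:2]`

Two bonds have to be made: C6-C5 forms and C9-C2 forms. Nothing is broken outright. In the drawn structures C6-C7, C4-C9 and C5-C2 each drop to a single bond, while C7-C4 rises to a double bond. The partners are the diene `N#C[C:4]([CH:7]=[CH2:6])=[CH2:9]`, which bears a cyano group on C4, and the alkene `O=[N+]([O-])[CH:5]=[CH2:2]`, which bears a nitro group on C5. The product `N#C[C:4]1=[CH:7][CH2:6][C@@H:5]([N+](=O)[O-])[CH2:2][CH2:9]1` holds a six-membered carbon ring, with the nitro group still on C5 and the cyano group still on C4.

What has to be known about the saddle point before any energy is quoted? Its shape, to begin with. At the saddle point the reacting atoms form a ring of six atoms, and the approach is endo. Its origin comes next: the saddle point and the minima on both sides of it were optimised at B3LYP-D3(BJ)/def2-SVP in the gas phase, and every other level named below is a single point on those structures.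

How high is the barrier, and how does the answer depend on the level that is asked? A convention is needed at once: unless something else is named, an energy here is an electronic energy at B3LYP-D3(BJ)/def2-SVP in the gas phase, and a barrier is counted from the separated molecules.

What does the dispersion term contribute at the level of the geometry? The comparison with and without it is direct: at B3LYP-D3(BJ)/def2-SVP, in electronic energy, the D3(BJ) dispersion term lowers the barrier, counted from the separated molecules, by 8.9 kcal/mol.

What does a change of basis set do while the name of the method otherwise stays? In the calculation, going from B3LYP-D3(BJ)/def2-SVP to B3LYP-D3(BJ)/def2-TZVP//B3LYP-D3(BJ)/def2-SVP, in electronic energy in the gas phase, raises the barrier, counted from the separated molecules, by 4.1 kcal/mol.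

And with the basis set of the geometry kept? Here going from B3LYP-D3(BJ)/def2-SVP to PBE0-D3(BJ)/def2-SVP//B3LYP-D3(BJ)/def2-SVP, in electronic energy in the gas phase, lowers the barrier, counted from the separated molecules, by 1.6 kcal/mol.

Two further levels remain to be asked. For one of them, going from B3LYP-D3(BJ)/def2-SVP to ωB97M-V/def2-TZVP//B3LYP-D3(BJ)/def2-SVP, in electronic energy in the gas phase, raises the barrier, counted from the separated molecules, by 7.7 kcal/mol. For the other, going from B3LYP-D3(BJ)/def2-SVP to ωB97X-D/def2-TZVP//B3LYP-D3(BJ)/def2-SVP, in electronic energy in the gas phase, raises the barrier, counted from the separated molecules, by 8.3 kcal/mol.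

Which barriers stand behind these shifts? Computed level by level, keeping the structures of the saddle point and of the minima on both sides as B3LYP-D3(BJ)/def2-SVP gave them, the barrier in electronic energy above the separated molecules in the gas phase is 8.4 kcal/mol at B3LYP-D3(BJ)/def2-SVP, 17.3 kcal/mol at B3LYP/def2-SVP, 12.5 kcal/mol at B3LYP-D3(BJ)/def2-TZVP, 6.8 kcal/mol at PBE0-D3(BJ)/def2-SVP, 16.1 kcal/mol at ωB97M-V/def2-TZVP and 16.7 kcal/mol at ωB97X-D/def2-TZVP.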